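`COC(=O)C[C@:3]1([C:2](C)=O)[CH:7]=[CH:6][CH:8]=[CH:5]1`

The question is how high the barrier of this step stands, and what that figure becomes in each kind of energy.

Ring carbon C3 of the five-membered ring carries two groups: the acetyl group, bonded through its carbonyl carbon C2, and a methylene arm that ends in the methyl ester. Its ring neighbours C5 and C7 each carry one hydrogen, and C7-C6 and C8-C5 are drawn as the two double bonds of the diene. The step to consider is `COC(=O)C[C@:3]1([C:2](C)=O)[CH:7]=[CH:6][CH:8]=[CH:5]1>>COC(=O)C[C:3]1=[CH:5][CH:8]=[CH:6][C@@H:7]1[C:2](C)=O`. C2-C3 breaks and C2-C7 forms. C3-C5 rises to a double bond, and so does C6-C8, while C7-C6 and C8-C5 each drop to a single bond. In the product C7 is the one saturated ring carbon, bearing the acetyl group, and the methylene arm stays on C3.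

The step drawn here, read from left to right, is a [1,5]-sigmatropic shift of an acyl group around a cyclopentadiene ring.

The forecaster reasoned that an acyl group should be a good migrating group here. It reasoned that the carbonyl carbon could bridge the two ring termini in the transition state. It thought that the carbonyl pi system would assist that bridging. The forecaster pictured the two termini close together on the five-membered ring. The forecaster reasoned that the ester-bearing arm on a diene carbon would stabilize the product. It assumed that the acetyl group would count about equally on both sides. It concluded that the product should be slightly more stable than the reactant.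

Barriers are counted from the reactant at its lowest located minimum; unless something else is named they are given in electronic energy, in the gas phase, at ωB97M-V/def2-TZVP//B3LYP-D3(BJ)/def2-SVP.

The calculation finds a barrier of 23.0 kcal/mol in electronic energy above the reactant at its lowest located minimum at ωB97M-V/def2-TZVP//B3LYP-D3(BJ)/def2-SVP in the gas phase.

The blind forecast of 20.0 kcal/mol for the barrier in electronic energy above the reactant at its lowest located minimum at ωB97M-V/def2-TZVP//B3LYP-D3(BJ)/def2-SVP in the gas phase was 3.0 kcal/mol too low.

Zero-point energy enters with a barrier of 22.3 kcal/mol in electronic energy with zero-point energy above the reactant at its lowest located minimum at ωB97M-V/def2-TZVP//B3LYP-D3(BJ)/def2-SVP in the gas phase. Enthalpy comes next, as a barrier of 22.0 kcal/mol in enthalpy above the reactant at its lowest located minimum at ωB97M-V/def2-TZVP//B3LYP-D3(BJ)/def2-SVP in the gas phase.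

The free energy of activation is the difference in Gibbs free energy between the transition state and the reactant, at a stated temperature and standard state.

Free energy then gives a barrier of 22.8 kcal/mol in free energy (harmonic, 1 atm) above the reactant at its lowest located minimum at ωB97M-V/def2-TZVP//B3LYP-D3(BJ)/def2-SVP in the gas phase. Going from electronic energy to free energy (harmonic, 1 atm) at B3LYP-D3(BJ)/def2-SVP in the gas phase moves the barrier, counted from the reactant at its lowest located minimum, by 0.2 kcal/mol, which counts as about the same. The standard state enters with a barrier of 22.8 kcal/mol in free energy (harmonic, 1 M) above the reactant at its lowest located minimum at ωB97M-V/def2-TZVP//B3LYP-D3(BJ)/def2-SVP in the gas phase. The low modes enter with a barrier of 22.7 kcal/mol in free energy (low modes after Grimme, 1 atm) above the reactant at its lowest located minimum at ωB97M-V/def2-TZVP//B3LYP-D3(BJ)/def2-SVP in the gas phase. The same treatment at the other standard state gives a barrier of 22.7 kcal/mol in free energy (low modes after Grimme, 1 M) above the reactant at its lowest located minimum at ωB97M-V/def2-TZVP//B3LYP-D3(BJ)/def2-SVP in the gas phase.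

The step ends at a reaction energy of -0.5 kcal/mol in electronic energy between the minima at the two ends of the path at ωB97M-V/def2-TZVP//B3LYP-D3(BJ)/def2-SVP in the gas phase. The two sides show a reaction energy of -0.5 kcal/mol in electronic energy between the separate, relaxed molecules of the two sides at ωB97M-V/def2-TZVP//B3LYP-D3(BJ)/def2-SVP in the gas phase. A third figure is a reaction energy of -1.3 kcal/mol in electronic energy between the minima at the two ends of the path at B3LYP-D3(BJ)/def2-SVP in the gas phase.

The blind forecast of -4.0 kcal/mol for the reaction energy in electronic energy between the separate, relaxed molecules of the two sides at ωB97M-V/def2-TZVP//B3LYP-D3(BJ)/def2-SVP in the gas phase was 3.5 kcal/mol too low.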